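I begin with what the forecaster had in hand. It saw the structures, the bonds that change, the level, the medium and the question. It saw no number of the calculation. So I start where it started, with the drawing.

`COC(=O)[N:2]=[N+:6]=[N-:8].CO[CH:7]=[CH2:1]>>COC(=O)[N:2]1[N:6]=[N:8][C@@H:7](OC)[CH2:1]1`

As drawn, from left to right, this step is a 1,3-dipolar cycloaddition of an azide to an alkene.

Partner A is `COC(=O)[N:2]=[N+:6]=[N-:8]`, which bears N2, N6 and N8, and partner B is `[CH2:1]=[CH:7]OC`, which bears C1 and C7.

I read the drawing atom by atom. N2 carries the ester group. C7 carries the methoxy group, and C1 is the bare methylene end. Two bonds form: N2-C1 and N8-C7. The product ring holds five atoms: N2, N6, N8, C7 and C1.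

Now the forecaster's line of thought. The forecaster reasoned that the ester group on N2 would pull density out of the azide. It reasoned that the methoxy group on C7 would push density into the alkene and concentrate it on C1. The forecaster expected the main contact to be the one between C1 and N2. That should make the transition state markedly uneven, with N2-C1 well in advance of N8-C7. The forecaster thought this pairing should bring the barrier somewhat under that of an unactivated pair. It judged that the azide would need no special distortion. The forecaster reasoned that a step giving off energy with its bonds still long should lie early. It expected N2-C1 to be the shorter new bond and N8-C7 the longer one.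

I turn to the calculation, and I fix its ground rules at once: unless something else is named, an energy here is an electronic energy at ωB97M-V/def2-TZVP on geometries from B3LYP-D3(BJ)/def2-SVP in the gas phase and a barrier is counted from the complex of the two partners.

How high is the climb? Level after level on the same structures (the saddle point and the minima on both sides, from B3LYP-D3(BJ)/def2-SVP), the barrier in electronic energy above the complex of the two partners in the gas phase reads 23.2 kcal/mol at B3LYP-D3(BJ)/def2-SVP, 30.7 kcal/mol at M06-2X/def2-TZVP, 22.7 kcal/mol at PBE0-D3(BJ)/def2-SVP, 27.1 kcal/mol at ωB97X-D/6-311+G(d,p) and 28.9 kcal/mol at ωB97M-V/def2-TZVP.

The blind forecast of 17.0 kcal/mol for the barrier in electronic energy above the complex of the two partners at ωB97M-V/def2-TZVP//B3LYP-D3(BJ)/def2-SVP in the gas phase turned out 11.9 kcal/mol too low.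

I move on to the path itself. The path has a single stage. Along the path N2-C1 and N8-C7 change together.

What does each partner pay to reach the saddle point? The electronic distortion energy of partner B at B3LYP-D3(BJ)/def2-SVP in the gas phase, 8.9 kcal/mol, is smaller than that of partner A, 24.9 kcal/mol. Once the two are in place, the calculation has an electronic interaction energy of -16.4 kcal/mol between the two distorted partners at the transition state at B3LYP-D3(BJ)/def2-SVP in the gas phase.

Now I measure. I take the bond at the methylene end. The optimised structure has N2-C1 measuring 2.11 Å at the transition state.

The forecast of 2.02 Å for N2-C1 turned out 0.09 Å too short, which counts as a hit.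

I go to the other end of the ring. Here the saddle point has N8-C7 measuring 2.20 Å.

The forecast of 2.48 Å for N8-C7 turned out 0.28 Å too long.

I want a yardstick for these two distances. The finished ring supplies it, with N2-C1 measuring 1.46 Å at the product end of the path and N8-C7 measuring 1.49 Å.

Distances alone leave me short of a measure of bonding, so I add one: the bond orders are of Wiberg's kind, in the IAO basis and the charges are IAO charges, at B3LYP-D3(BJ)/def2-SVP.

I stay at the saddle point. The new contacts stand at N2-C1 with a bond order of 0.34 at the transition state and N8-C7 with a bond order of 0.33. The older links of the two partners come next. The azide chain has N2-N6 with a bond order of 1.35 and N6-N8 with a bond order of 2.11, and the alkene link has C1-C7 with a bond order of 1.49.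

How far have the new bonds come? N2-C1 has covered 35% of the way to its product bond order, and N8-C7 has covered 34% of the way to its product bond order. The transition state is thus more even than the forecaster expected. The two forming bonds have made 35% of their change in bond order on average.

One question remains: where on the path does the saddle point lie?

The blind forecast that the transition state would be early holds: the saddle point is early.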